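Let us start from what is on the board. The first member is `Cl[C:4]([CH:9]=[CH2:8])=[CH2:6].Clc1ccccc1[CH:1]=[O:2]>>Clc1ccccc1[C@H:1]1[CH2:8][CH:9]=[C:4](Cl)[CH2:6][O:2]1`, and the second is `Cl[C:4]([CH:9]=[CH2:8])=[CH2:6].FC(F)[CH:1]=[O:2]>>FC(F)[C@H:1]1[CH2:8][CH:9]=[C:4](Cl)[CH2:6][O:2]1`. The same diene, `[CH2:8]=[CH:9][C:4](=[CH2:6])Cl`, stands in both, with its chlorine on C4. Its partner is the aldehyde `[O:2]=[CH:1]c1ccccc1Cl` in one member and the aldehyde `[O:2]=[CH:1]C(F)F` in the other. We see two new bonds, C8-C1 and C6-O2, and a ring of six atoms closes. C1-O2, C8-C9 and C4-C6 drop to single bonds, and C9-C4 rises to a double bond. The one change stands on C1, the aldehyde carbon: a 2-chlorophenyl group here, a difluoromethyl group there. The varied group sits directly on an atom that gains a bond.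

From these structures the forecaster reasoned that the barrier would be set mainly by how low the carbonyl's empty orbital lay and how electrophilic C1 was. The forecaster thought that the two fluorines would pull strongly on C1 through the saturated carbon. It expected that pull to lower the empty orbital. The forecaster argued that the 2-chlorophenyl ring would stabilise the aldehyde by conjugation. That conjugation would have to be partly surrendered as C1 rehybridized, and the forecaster reasoned that this would raise the barrier. The ortho chlorine was thought to help only a little. The forecaster concluded that the difluoromethyl member would have the lower barrier. It guessed a definite size for the gap as well.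

Here the level is ωB97M-V/def2-TZVP//B3LYP-D3(BJ)/def2-SVP in the gas phase, energies are told in electronic energy and a barrier is measured from the separated molecules, save where something else is named. The blind forecast that the difluoromethyl member would have the lower barrier holds: the barrier in electronic energy above the separated molecules at ωB97M-V/def2-TZVP//B3LYP-D3(BJ)/def2-SVP in the gas phase for the difluoromethyl member, 21.2 kcal/mol, is lower than that for the 2-chlorophenyl member, 24.5 kcal/mol. On the size of the gap, the blind forecast of 4.0 kcal/mol for the gap by which the difluoromethyl member would lie below the other, both barriers taken in electronic energy above the separated molecules at ωB97M-V/def2-TZVP//B3LYP-D3(BJ)/def2-SVP in the gas phase, came out 0.7 kcal/mol too large, which counts as a hit. In the calculation, the barrier in electronic energy above the separated molecules at ωB97M-V/def2-TZVP//B3LYP-D3(BJ)/def2-SVP in the gas phase of the difluoromethyl member lies 3.3 kcal/mol below that of the 2-chlorophenyl member.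

Now we look inside each transition state, where the bond orders are of Wiberg's kind, in the IAO basis and the charges are IAO charges, at B3LYP-D3(BJ)/def2-SVP. Where each one stands on the path comes next: the transition state is central in both members. Let us take C8-C1, the bond that reaches the carbon bearing the group, and the atoms around it. The two members are about the same in the share of its change in bond order that C8-C1 has made, the charge on C8, the charge on C6, the charge on C1 and the charge on O2, all at the transition state. Then we turn to the other new bond, at the oxygen end of the carbonyl. The share of its change in bond order that C6-O2 has made at the transition state of the 2-chlorophenyl member, 43%, is larger than that at the transition state of the difluoromethyl member, 34%. Setting the two new bonds of one member side by side, C8-C1 and C6-O2 are about equally far along at the transition state of the 2-chlorophenyl member.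

The products come next, and the reaction energy in electronic energy between the separate, relaxed molecules of the two sides at ωB97M-V/def2-TZVP//B3LYP-D3(BJ)/def2-SVP in the gas phase for the difluoromethyl member, -34.3 kcal/mol, is lower than that for the 2-chlorophenyl member, -27.2 kcal/mol. Back to the barriers once more: the barrier in electronic energy above the separated molecules at B3LYP-D3(BJ)/def2-SVP in the gas phase for the 2-chlorophenyl member, 18.9 kcal/mol, is higher than that for the difluoromethyl member, 15.3 kcal/mol.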